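`COC(=O)[C:9]#[N+:3][N-:6]C.CCCC[C:8]#[CH:2]`

Five atoms make up the ring in which the bonds change in this case: C9, N3 and N6 from one partner, C8 and C2 from the other. As drawn, the reaction is `COC(=O)[C:9]#[N+:3][N-:6]C.CCCC[C:8]#[CH:2]>>CCCC[c:8]1[c:9](C(=O)OC)[n:3][n:6](C)[cH:2]1`. As drawn, from left to right, this step is a 1,3-dipolar cycloaddition of a nitrile imine to an alkyne.

The one partner, `COC(=O)[C:9]#[N+:3][N-:6]C`, has C9 carrying the ester group and joined by a triple bond to N3, which bears the formal positive charge; N6, bonded to N3, bears the formal negative charge and the methyl group. In the other partner, `CCCC[C:8]#[CH:2]`, C8 and C2 share a triple bond, C8 carries the butyl chain and C2 carries the terminal hydrogen. Two bonds form, C9-C8 and N6-C2, and they close the ring. The product, `CCCC[c:8]1[cH:2][n:6](C)[n:3][c:9]1C(=O)OC`, is a five-membered ring. In that ring the ester group stands on C9, the butyl chain on C8, the methyl group on N6, and C2 keeps its hydrogen. C9 and C8 are neighbours there, as are N6 and C2, and N3 lies between C9 and N6, as it does in the open-chain partner. The bonds C9-N3 and C8-C2, drawn triple in the partners, are ring bonds in the product.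

What the drawing leaves open belongs to the calculation. Here the level is B3LYP-D3(BJ)/def2-SVP in the gas phase, energies are told in electronic energy and a barrier is measured from the complex of the two partners, save where something else is named. Bond orders are Wiberg bond orders in the IAO basis and charges are IAO charges.

Where on the path does the transition state lie? The transition state comes at 22% of the stretch of the path in which the bonds change. How high does it stand? The calculation puts the climb at a barrier of 11.5 kcal/mol at B3LYP-D3(BJ)/def2-SVP in the gas phase, in electronic energy, above the complex of the two partners. Beside it stands a barrier of 13.3 kcal/mol at ωB97M-V/def2-TZVP//B3LYP-D3(BJ)/def2-SVP in the gas phase, in electronic energy, above the complex of the two partners. Is this transition state early or late? Early or late is judged here by the bond orders: on average the two forming bonds have come 16% of their way at the transition state (early under 40%, late over 60%), which makes it early; the place on the way, in per cent of the stretch, is a second measure. Along the path the bonds change in one stage.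

The atoms to look at along the path are the pairs that end up bonded, C9 with C8 and N6 with C2: once 25% of the stretch of the path in which the bonds change lies behind, the electronic energy at B3LYP-D3(BJ)/def2-SVP in the gas phase has come to 11.3 kcal/mol above the complex of the two partners; C9-C8 measures 2.28 Å (bond order 0.26), N6-C2 measures 2.40 Å (0.22).

Then C9-C8 and N6-C2 are the bonds to look at again: once 98% of that stretch lies behind, the energy has come to -77.0 kcal/mol; C9-C8 measures 1.48 Å (bond order 1.20), N6-C2 measures 1.47 Å (1.15).

The point at 98% of that stretch is not the path's end: its energy stands 29.5 kcal/mol above the minimum at the product end of the path. For the whole step the calculation finds a -106.5 kcal/mol reaction energy at B3LYP-D3(BJ)/def2-SVP in the gas phase, in electronic energy, between the minima at the two ends of the path.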